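In `Fc1cccc([C:9]2=[CH:7][CH:2]=[CH:4][CH2:8][S:6]2)c1>>Fc1cccc([C:9](/[CH:7]=[CH:2]\[CH:4]=[CH2:8])=[S:6])c1` one bond has to break, S6-C8, and no new bond joins two atoms that were apart. Sulfur lets go of the saturated carbon C8, and the six-membered ring as drawn opens to a chain. The drawing also moves the double bonds along that chain. S6-C9 rises to a double bond, and this is the thiocarbonyl group of the product. C8-C4 rises to a double bond, and C8 ends up as a methylene end. C2-C7 rises to a double bond in the middle of the chain. C4-C2 drops to a single bond, and C7-C9 drops to a single bond. The fluorophenyl group stays on C9 throughout.

The step drawn here, read from left to right, is a six-electron ring opening of a 2H-thiopyran, in which the bond from sulfur to the saturated ring carbon breaks, to an open-chain thiocarbonyl compound with a cis middle double bond.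

Anyone planning to make or keep such a ring has three things to ask. How high is the saddle point between ring and chain? Where does the open chain lie against the ring? And how far do those numbers differ from level to level, with the structures left as they are?

The level is B3LYP-D3(BJ)/def2-SVP in the gas phase, the energies are given in electronic energy and a barrier is counted from the reactant at its lowest located minimum, unless something else is named. The saddle point and the minima on both sides were optimised at this level, and every other level named below is a single point on those structures. For the ring opening, the calculation finds a 26.7 kcal/mol barrier at B3LYP-D3(BJ)/def2-SVP in the gas phase, in electronic energy, above the reactant at its lowest located minimum. The open chain comes out with a 15.8 kcal/mol reaction energy at B3LYP-D3(BJ)/def2-SVP in the gas phase, in electronic energy, between the reactant and the product, each at its lowest located minimum.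

The structures now go to a second level. What does the ring opening come to there? This single point yields a 31.2 kcal/mol barrier at PBE0-D3(BJ)/def2-SVP//B3LYP-D3(BJ)/def2-SVP in the gas phase, in electronic energy, above the reactant at its lowest located minimum. For the open chain it yields a 21.1 kcal/mol reaction energy at PBE0-D3(BJ)/def2-SVP//B3LYP-D3(BJ)/def2-SVP in the gas phase, in electronic energy, between the reactant and the product, each at its lowest located minimum. From B3LYP-D3(BJ)/def2-SVP to PBE0-D3(BJ)/def2-SVP//B3LYP-D3(BJ)/def2-SVP the barrier, counted from the reactant at its lowest located minimum, rises by 4.5 kcal/mol; both barriers are in electronic energy in the gas phase.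

The next single point keeps that method and changes the basis set. Here the ring opening comes to a 32.2 kcal/mol barrier at PBE0-D3(BJ)/def2-TZVP//B3LYP-D3(BJ)/def2-SVP in the gas phase, in electronic energy, above the reactant at its lowest located minimum. The open chain stands at a 22.0 kcal/mol reaction energy at PBE0-D3(BJ)/def2-TZVP//B3LYP-D3(BJ)/def2-SVP in the gas phase, in electronic energy, between the reactant and the product, each at its lowest located minimum. From B3LYP-D3(BJ)/def2-SVP to PBE0-D3(BJ)/def2-TZVP//B3LYP-D3(BJ)/def2-SVP the barrier, counted from the reactant at its lowest located minimum, rises by 5.5 kcal/mol; both barriers are in electronic energy in the gas phase.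

Two other levels remain. Taking them in turn, the first has a 32.3 kcal/mol barrier at M06-2X/6-31G(d)//B3LYP-D3(BJ)/def2-SVP in the gas phase, in electronic energy, above the reactant at its lowest located minimum. Its figure for the open chain is a 19.7 kcal/mol reaction energy at M06-2X/6-31G(d)//B3LYP-D3(BJ)/def2-SVP in the gas phase, in electronic energy, between the reactant and the product, each at its lowest located minimum. From B3LYP-D3(BJ)/def2-SVP to M06-2X/6-31G(d)//B3LYP-D3(BJ)/def2-SVP the barrier, counted from the reactant at its lowest located minimum, rises by 5.6 kcal/mol; both barriers are in electronic energy in the gas phase.

The last single point brings a 32.4 kcal/mol barrier at ωB97X-D/def2-SVP//B3LYP-D3(BJ)/def2-SVP in the gas phase, in electronic energy, above the reactant at its lowest located minimum. The open chain there has a 19.8 kcal/mol reaction energy at ωB97X-D/def2-SVP//B3LYP-D3(BJ)/def2-SVP in the gas phase, in electronic energy, between the reactant and the product, each at its lowest located minimum. From B3LYP-D3(BJ)/def2-SVP to ωB97X-D/def2-SVP//B3LYP-D3(BJ)/def2-SVP the barrier, counted from the reactant at its lowest located minimum, rises by 5.7 kcal/mol; both barriers are in electronic energy in the gas phase.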